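On seeing `[CH3:3][OH:6].COC(C/[CH:8]=[N:5]/C)OC>>[CH2:3]=[O:6].COC(C[CH2:8][NH:5]C)OC`, the forecaster pictured H3 leaving C3 as a hydride-like hydrogen bound for C8 and H6 leaving O6 as a proton bound for N5. The step drawn here, read from left to right, is an uncatalysed transfer of two hydrogens from an alcohol to an imine. Partner A is `[CH3:3][OH:6]`, which bears H6, C3, O6 and H3, and partner B is `C/[N:5]=[CH:8]/CC(OC)OC`, which bears N5 and C8. As drawn, H3-C8 and H6-N5 form, H3-C3 and O6-H6 break, C3-O6 rises to a double bond and C8-N5 drops to a single bond. C8 carries a methylene group that leads on to a carbon with two methoxy groups, and N5 carries a methyl group.

The forecaster judged C8 to be an ordinary imine carbon with neither acid nor metal to activate it. The forecaster reasoned that partner A would be a poor hydride donor, since the developing carbonyl would gain no special stabilization. It concluded that the hydride part of the transfer would be the demanding one. The forecaster assumed no charge stabilization along the way, and it reasoned that lining up the reacting atoms would also cost energy. From these considerations the forecaster inferred a figure for the barrier. The forecaster reasoned that dehydrogenating partner A should cost roughly what hydrogenating partner B returns, so the transition state should sit near the middle of the path. It thought the hydride transfer would be somewhat more advanced than the proton transfer because it would be the harder event. H3-C3 should therefore be clearly stretched. O6-H6 should be stretched less, with the proton still largely on oxygen.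

How high, then, is the climb? Unless something else is named, an energy here is an electronic energy at ωB97X-D/def2-TZVP on geometries from B3LYP-D3(BJ)/def2-SVP in the gas phase, and a barrier is counted from the separated molecules. Between the two sides of the step, the calculation has a reaction energy of 0.0 kcal/mol in electronic energy between the separate, relaxed molecules of the two sides at ωB97X-D/def2-TZVP//B3LYP-D3(BJ)/def2-SVP in the gas phase. Between the separated partners and the saddle point stands a barrier in electronic energy above the separated molecules at ωB97X-D/def2-TZVP//B3LYP-D3(BJ)/def2-SVP in the gas phase that comes to 27.3 kcal/mol. The blind forecast of 38.0 kcal/mol for the barrier in electronic energy above the separated molecules at ωB97X-D/def2-TZVP//B3LYP-D3(BJ)/def2-SVP in the gas phase lies 10.7 kcal/mol over the calculated value.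

The saddle point itself has a single imaginary frequency of 1022i cm-1. Bending the two molecules into their shapes there is a cost borne unequally: the electronic distortion energy of partner A at B3LYP-D3(BJ)/def2-SVP in the gas phase, 64.7 kcal/mol, is larger than that of partner B, 10.2 kcal/mol. Against that cost stands an electronic interaction energy of -56.4 kcal/mol between the two distorted partners at the transition state at B3LYP-D3(BJ)/def2-SVP in the gas phase.

Now the geometry of the two bonds that break. The carbon-hydrogen bond starts from an H3-C3 distance of 1.11 Å at the reactant end of the path and stands at an H3-C3 distance of 1.28 Å at the transition state. The forecast of 1.38 Å for H3-C3 is 0.10 Å longer than the calculated value and counts as a hit. The oxygen-hydrogen bond starts from an O6-H6 distance of 0.98 Å at the reactant end of the path and reaches an O6-H6 distance of 1.39 Å at the transition state. For this bond, the forecast of 1.12 Å for O6-H6 is 0.27 Å shorter than the calculated value.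

On the receiving side, the optimised structure has an H3-C8 distance of 1.53 Å and an H6-N5 distance of 1.13 Å. The path ends with an H3-C8 distance of 1.12 Å at the product end of the path and an H6-N5 distance of 1.02 Å.

How far has each bond come? Here charges are IAO charges and bond orders are Wiberg bond orders in the IAO basis, at B3LYP-D3(BJ)/def2-SVP. The bond order of O6-H6 at the transition state, 0.27, is smaller than that of H3-C3, 0.60, and the bond order of H3-C8 at the transition state, 0.32, is smaller than that of H6-N5, 0.62. On the side of the departing hydrogen H3, H3-C3 has covered 37% of the way to its product bond order at the transition state, and H3-C8 has covered 35% of the way to its product bond order. On the side of H6, O6-H6 has covered 66% of the way to its product bond order, and H6-N5 has covered 65% of the way to its product bond order. The forecast that the hydride transfer would be more advanced than the proton transfer does not hold: the proton is further along. The four forming and breaking bonds have made 51% of their change in bond order on average. Turning to the look of the transition state as a whole, the blind forecast that the transition state would be central holds: the transition state is central.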